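`COC(OC)[N+:9]([BH3-:7])=[C:4](C)C`

The bonds to be made and broken, H7-C4 and B7-H7, stand in the reaction as drawn: `COC(OC)[N+:9]([BH3-:7])=[C:4](C)C>>COC(OC)[N:9]([BH2:7])[CH:4](C)C`. As drawn, from left to right, this step is a hydride shift from boron to carbon in the Lewis adduct of a borane and an imine. The step starts from the Lewis adduct of the borane and the imine, and the B-N bond stays; the saddle point and the path are computed here for that adduct alone, in the gas phase. H7-C4 forms and B7-H7 breaks: H7 passes from B7 to C4. In the reactant, N9 bears a formal positive charge and has three partners: B7, C4 and a carbon that carries one hydrogen and two methoxy groups. B7 bears a formal negative charge and three hydrogens, H7 among them. C4 carries two methyl groups and is joined to N9 by a double bond; as drawn, it bears no hydrogen. In the product, neither N9 nor B7 bears a formal charge. C4-N9 drops to a single bond. C4 then has four single bonds: to N9, to the former H7 and to the two methyl carbons, and with these it forms an isopropyl group on N9. B7 is left with two hydrogens and three bonds in all. All barriers rest on electronic energies from B3LYP-D3(BJ)/def2-SVP; no structure was relaxed in a solvent model: each such model acts on the gas-phase geometries as they are; as its zero a barrier has the reactant at its lowest located minimum. For this step the calculation gives a barrier of 25.0 kcal/mol in the gas phase and of 26.1 kcal/mol in a conductor-like polarizable continuum model of acetonitrile, a shift of +1.1 kcal/mol with the change of medium. In the class as counted, 108 steps, this change of medium moves the barrier by +2.7 kcal/mol in the median; +1.9 kcal/mol to +3.3 kcal/mol covers eight of ten steps; this step, itself counted, lies below that span. If a further step of this class is in question, the barrier in the gas phase plus 2.7 kcal/mol serves as the estimate of the one in the conductor-like model of acetonitrile; the margin that goes with the estimate is 0.8 kcal/mol (so far does the span reach from its median); the margin is on the shift alone, not on how true the continuum model is. This step's barrier by the rule is 25.0 kcal/mol plus 2.7 kcal/mol, which is 27.7 kcal/mol; the barrier computed in the conductor-like model of acetonitrile is 26.1 kcal/mol, a distance of 1.6 kcal/mol, outside the margin; the barrier in the gas phase, left as it is, lies 1.1 kcal/mol from the value computed in the conductor-like model of acetonitrile: nearer than the rule's estimate.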